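I start with what is drawn. One reactant is `C=C[N:4]=[N+:5]=[N-:2]`, an azide whose inner nitrogen N4 carries a vinyl group. N5 is the middle nitrogen with the formal positive charge, and N2 is the terminal one with the formal negative charge. The other reactant is `[CH:8]#[C:1]B(OC)OC`, an alkyne. C1 carries a boron atom with two methoxy groups on it. C8 carries only a hydrogen.

With labels the whole step is `C=C[N:4]=[N+:5]=[N-:2].COB(OC)[C:1]#[CH:8]>>C=C[n:4]1[n:5][n:2][cH:8][c:1]1B(OC)OC`. I go through the bonds. N4-C1 forms. N2-C8 forms. That joins both ends of the azide to both alkyne carbons, so a ring closes. The product `C=C[n:4]1[n:5][n:2][cH:8][c:1]1B(OC)OC` has a five-membered ring of three nitrogens and two carbons. In it the vinyl-bearing nitrogen stands next to the boron-bearing carbon. The C1-C8 triple bond of the alkyne is drawn as a ring bond in the product.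

Now I need energies, and a convention for them. For everything below, the level is B3LYP-D3(BJ)/def2-SVP in the gas phase and the energies are given in electronic energy, unless something else is named; a barrier is counted from the complex of the two partners. The saddle point and the minima on both sides of it were optimised at that level, and every other level is a single point on those geometries.

My questions are these. How high is the barrier at the geometry's own level? What does the dispersion term do to it? What does each other level do to it?

I take the dispersion term before anything else: at B3LYP-D3(BJ)/def2-SVP, in electronic energy, the D3(BJ) dispersion term moves the barrier, counted from the complex of the two partners, by 0.1 kcal/mol, which counts as about the same.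

Next I go to the other levels, one by one. I begin with the small basis set: set against B3LYP-D3(BJ)/def2-SVP, M06-2X/6-31G(d)//B3LYP-D3(BJ)/def2-SVP raises the barrier, counted from the complex of the two partners, by 4.0 kcal/mol, both in electronic energy in the gas phase. I keep that name and take the other basis set: set against B3LYP-D3(BJ)/def2-SVP, M06-2X/6-311+G(d,p)//B3LYP-D3(BJ)/def2-SVP raises the barrier, counted from the complex of the two partners, by 6.2 kcal/mol, both in electronic energy in the gas phase. One level remains: set against B3LYP-D3(BJ)/def2-SVP, ωB97X-D/6-311+G(d,p)//B3LYP-D3(BJ)/def2-SVP raises the barrier, counted from the complex of the two partners, by 5.2 kcal/mol, both in electronic energy in the gas phase.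

With the shifts stated, I set down the barriers themselves: on the geometries optimised at B3LYP-D3(BJ)/def2-SVP, the saddle point's and those of the minima on both sides, the barrier in electronic energy above the complex of the two partners in the gas phase comes to 18.4 kcal/mol at B3LYP-D3(BJ)/def2-SVP, 18.5 kcal/mol at B3LYP/def2-SVP, 24.6 kcal/mol at M06-2X/6-311+G(d,p), 22.5 kcal/mol at M06-2X/6-31G(d) and 23.6 kcal/mol at ωB97X-D/6-311+G(d,p).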